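The bonds that have to be made and broken are read from the labelled reaction `COC(=O)C[C@:6]12O[C@H:7]([CH:1]=[CH:9]1)[C:3](C(F)(F)F)=[C:2]2C(F)(F)F>>COC(=O)C[c:6]1o[cH:7][c:3](C(F)(F)F)[c:2]1C(F)(F)F.[CH:9]#[CH:1]`. As drawn, from left to right, this step is a retro-Diels-Alder loss of an alkyne from a 7-oxanorbornadiene to a furan. The reactant is one bicyclic molecule with C6 and C7 as its bridgeheads. Three bridges join these two atoms: a single oxygen atom, a bridge containing the C1-C9 double bond, and a bridge containing the C2-C3 double bond. The product side holds two separate molecules. One is a furan, a five-membered ring of four carbons and one oxygen. The other is acetylene, which consists of C1, C9 and their two hydrogens. Two bonds break, C6-C9 and C7-C1, and these cuts detach the C1-C9 unit from both bridgeheads. No pair of atoms that is unbonded in the reactant becomes bonded on the product side; what is new on that side lies in the multiplicity of bonds already present. C1-C9 is a triple bond in acetylene. With the furan drawn in alternating single and double bonds, C6-C2 rises to a double bond and C3-C7 rises to a double bond. In the same drawing, C2-C3 drops to a single bond. C6 carries a methylene group that ends in a methyl ester. C2 and C3 each carry a trifluoromethyl group. C7, C1 and C9 each carry one hydrogen. C6 and C7 are stereocentres in the reactant, and the furan has none. Energies, geometries and harmonic frequencies alike come from B3LYP-D3(BJ)/def2-SVP, gas phase; the class is one in which one molecule becomes two; a reaction energy here is the product side's energy less the reactant side's, taken between the separate, relaxed molecules of the two sides. This step's reaction energy: 14.3 kcal/mol in electronic energy, 10.2 kcal/mol with zero-point energy; the correction is -4.1 kcal/mol. The correction is a change in zero-point energy, the energy that every vibration keeps even at absolute zero: where one molecule splits, some of its vibrations turn into translation and rotation of the two parts, which takes from the product side's zero-point energy. Whatever the class, over 8,144 computed steps in which one molecule becomes two, the largest with 24 non-hydrogen atoms, the corrections have their median at -3.8 kcal/mol; -5.0 kcal/mol to -2.4 kcal/mol holds four in five; a step of an unknown class can go by this: take 3.8 kcal/mol off its electronic reaction energy, give or take 1.4 kcal/mol. In this one class 242 steps are counted: median correction -3.8 kcal/mol, four fifths of them between -4.4 kcal/mol and -3.0 kcal/mol; this step lies inside that range. On a further step of the class the estimate of the reaction energy with zero-point energy is its electronic reaction energy less 3.8 kcal/mol, give or take 0.8 kcal/mol (how far that range reaches from its median); it is the correction's spread that the margin measures: how accurate the reaction energy is at this level is another matter. The coarser rule, worked on this step, gives 10.5 kcal/mol where the calculation has 10.2 kcal/mol: 0.3 kcal/mol apart, inside the coarser rule's margin of 1.4 kcal/mol. With the class's median instead, 14.3 kcal/mol less 3.8 kcal/mol makes 10.5 kcal/mol, 0.3 kcal/mol away from the computed 10.2 kcal/mol, inside the class's margin of 0.8 kcal/mol; of the two rules neither lands nearer.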